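Which bonds have to be made in `CC(C)[C:8]#[N+:6][O-:7].C[C:5]#[C:4]C=O>>CC(C)[c:8]1[n:6][o:7][c:4](C=O)[c:5]1C`? C8-C5 and O7-C4 form, and these two join the two molecules. No bond on the drawing has to break outright: C8-N6 and C5-C4, each triple on the left, stay as links of the five-membered ring on the right, which holds O7, N6, C8, C5 and C4. C8 carries the isopropyl group, C5 the methyl group and C4 the aldehyde group. The step drawn here, read from left to right, is a 1,3-dipolar cycloaddition of a nitrile oxide to an alkyne.

What has to be known next is the saddle point itself. It was optimised, along with the minima on both sides, at B3LYP-D3(BJ)/def2-SVP, and in it the reacting atoms form a ring of five atoms. Every other level here is a single point on those structures. Two questions stay open. How high is the barrier at each level? And how far does that number differ from one level to the next? Unless something else is named, an energy here is an electronic energy at B3LYP-D3(BJ)/def2-SVP in the gas phase and a barrier is counted from the separated molecules.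

For the level that keeps the basis set, from B3LYP-D3(BJ)/def2-SVP to B3LYP/def2-SVP//B3LYP-D3(BJ)/def2-SVP the barrier, counted from the separated molecules, rises by 7.1 kcal/mol; both barriers are in electronic energy in the gas phase. With another functional and another basis set, from B3LYP-D3(BJ)/def2-SVP to ωB97M-V/def2-TZVP//B3LYP-D3(BJ)/def2-SVP the barrier, counted from the separated molecules, rises by 4.9 kcal/mol; both barriers are in electronic energy in the gas phase. The remaining level brings yet another functional and basis set, and here from B3LYP-D3(BJ)/def2-SVP to ωB97X-D/6-311+G(d,p)//B3LYP-D3(BJ)/def2-SVP the barrier, counted from the separated molecules, rises by 5.2 kcal/mol; both barriers are in electronic energy in the gas phase.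

A shift tells only the distance between two levels, and the barriers themselves are still to be named, in the same order. The level of the geometry carries a barrier of 9.9 kcal/mol above the separated molecules, in electronic energy at B3LYP-D3(BJ)/def2-SVP in the gas phase. The level that keeps the basis set brings a barrier of 17.0 kcal/mol above the separated molecules, in electronic energy at B3LYP/def2-SVP//B3LYP-D3(BJ)/def2-SVP in the gas phase. Next stands a barrier of 14.8 kcal/mol above the separated molecules, in electronic energy at ωB97M-V/def2-TZVP//B3LYP-D3(BJ)/def2-SVP in the gas phase. The remaining level brings a barrier of 15.1 kcal/mol above the separated molecules, in electronic energy at ωB97X-D/6-311+G(d,p)//B3LYP-D3(BJ)/def2-SVP in the gas phase.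

One thing is still unknown: what separates the two sides of the drawing once the saddle point is passed and the ring stands closed? The level of the geometry carries a reaction energy that comes to -82.1 kcal/mol between the separate, relaxed molecules of the two sides, in electronic energy at B3LYP-D3(BJ)/def2-SVP in the gas phase. The level that keeps the basis set brings a reaction energy that comes to -74.6 kcal/mol between the separate, relaxed molecules of the two sides, in electronic energy at B3LYP/def2-SVP//B3LYP-D3(BJ)/def2-SVP in the gas phase. Next stands a reaction energy that comes to -83.8 kcal/mol between the separate, relaxed molecules of the two sides, in electronic energy at ωB97M-V/def2-TZVP//B3LYP-D3(BJ)/def2-SVP in the gas phase. The remaining level brings a reaction energy that comes to -81.6 kcal/mol between the separate, relaxed molecules of the two sides, in electronic energy at ωB97X-D/6-311+G(d,p)//B3LYP-D3(BJ)/def2-SVP in the gas phase.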